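`C/[N:8]=[N+:1](\C)[N-:6]C(=O)C(F)(F)F.CO/[CH:7]=[CH:2]/C`

Start with what is drawn. The three-nitrogen partner `C/[N:8]=[N+:1](\C)[N-:6]C(=O)C(F)(F)F` has a methyl group on N8, a methyl group on N1 and the trifluoroacetyl group on N6, with N1 in the middle of the chain. This partner is the same in both reactions. The alkene carries a methyl group on C2 in both reactions too. Only the group on C7 changes: methoxy in `C/[CH:2]=[CH:7]/OC`, cyanomethyl in `C/[CH:2]=[CH:7]/CC#N`. The changed group stands directly on a reacting atom, one that takes on a new bond. N8-C7 and N6-C2 form, N8-N1 and C7-C2 each drop to a single bond, and a ring of five atoms closes through C7, N8, N1, N6 and C2.

The forecaster reasoned that the trifluoroacetyl group would drain electron density from the nitrogen chain and leave a low-lying empty orbital. It reasoned that the barrier should then depend mainly on how well the alkene donates into that partner. The forecaster argued that the oxygen lone pair of the methoxy alkene would push up its filled orbital. The forecaster thought that the cyano group could not donate across the saturated carbon and would pull slightly on the double bond. The forecaster expected that the methoxy member would have the lower barrier and that the gap would be clear.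

Unless something else is named, an energy here is an electronic energy at ωB97M-V/def2-TZVP on geometries from B3LYP-D3(BJ)/def2-SVP in the gas phase, and a barrier is counted from the separated molecules. On the order of the two members, the blind forecast that the methoxy member would have the lower barrier does not hold: the barrier in electronic energy above the separated molecules at ωB97M-V/def2-TZVP//B3LYP-D3(BJ)/def2-SVP in the gas phase for the methoxy member, 13.4 kcal/mol, is higher than that for the cyanomethyl member, 9.7 kcal/mol. The blind forecast of 4.0 kcal/mol for the gap by which the methoxy member would lie below the other, both barriers taken in electronic energy above the separated molecules at ωB97M-V/def2-TZVP//B3LYP-D3(BJ)/def2-SVP in the gas phase, came out 7.7 kcal/mol too large. Going from the methoxy member to the cyanomethyl member, the barrier in electronic energy above the separated molecules at ωB97M-V/def2-TZVP//B3LYP-D3(BJ)/def2-SVP in the gas phase of the cyanomethyl member lies 3.7 kcal/mol below that of the methoxy member. A second pair of numbers comes from the method behind the geometries: the barrier in electronic energy above the separated molecules at B3LYP-D3(BJ)/def2-SVP in the gas phase for the cyanomethyl member, 1.8 kcal/mol, is lower than that for the methoxy member, 4.7 kcal/mol.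

Now the transition states. Bond orders are Wiberg bond orders in the IAO basis and charges are IAO charges, at B3LYP-D3(BJ)/def2-SVP. The bond to ask about is N8-C7, the new bond on the changed carbon, and then its partner N6-C2. In the calculation, at the transition state of the methoxy member, N8-C7 and N6-C2 are about equally far along, and at the transition state of the cyanomethyl member, N8-C7 and N6-C2 are about equally far along. Across the reacting atoms, the two members are about the same in the mean share of their change in bond order that the two forming bonds have made, the charge on N8, the charge on N6 and the synchronicity, all at the transition state.

At the end of the step stands the ring product, and the reaction energy in electronic energy between the separate, relaxed molecules of the two sides at ωB97M-V/def2-TZVP//B3LYP-D3(BJ)/def2-SVP in the gas phase for the methoxy member, -46.9 kcal/mol, is lower than that for the cyanomethyl member, -45.8 kcal/mol.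

Back at the transition state, the atom to look at is the carbon that carries the changed group. The charge on C7 at the transition state of the methoxy member, 0.08 e, is more positive than that at the transition state of the cyanomethyl member, -0.12 e. The methyl-bearing carbon at the other end of the alkene comes next. The charge on C2 at the transition state of the cyanomethyl member, -0.08 e, is more positive than that at the transition state of the methoxy member, -0.14 e. Does the charge on C2 go along with the barrier in this pair?

In this pair the lower barrier in electronic energy above the separated molecules at ωB97M-V/def2-TZVP//B3LYP-D3(BJ)/def2-SVP in the gas phase goes with the less negative charge on C2 at the transition state.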